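What sits at the reacting atoms of this step, and which bonds does the step change?

Let us take the two reactants as drawn, one at a time. The ring molecule is `O=c1o[cH:2][cH:8][cH:7][cH:9]1`: a six-membered ring of five carbons and one oxygen, with a carbonyl group on the ring carbon next to that oxygen. C2 stands directly on the ring oxygen and C9 directly on the carbonyl carbon, while C8 and C7 lie between them, each carrying one hydrogen. The alkene is `c1ccc([CH:3]=[CH2:5])nc1`: C5 is a methylene end with two hydrogens, and C3 carries one hydrogen and a pyridine ring, attached through the ring carbon next to the ring nitrogen. The product is `O=C1O[C@H:2]2[CH:8]=[CH:7][C@@H:9]1[C@H:3](c1ccccn1)[CH2:5]2`.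

The step drawn here, read from left to right, is a Diels-Alder reaction of a 2-pyrone with an alkene.

Two bonds form. C9-C3 joins the carbon on the carbonyl side of the ring to the alkene carbon that bears the pyridine ring. C2-C5 joins the carbon on the oxygen side to the methylene end. No bond breaks in the drawing. C3-C5 drops to a single bond, and so do C9-C7 and C8-C2. C7-C8 rises to a double bond. C2 and C9 are the bridgeheads of a bicyclic product, each with one hydrogen, linked by three bridges of two atoms each: the ester group, the pair C8 and C7, and the pair C5 and C3. The pyridine ring stands on C3, in the last of these bridges.

The energies are electronic, in the gas phase; one set of geometries, optimised at B3LYP-D3(BJ)/def2-SVP, serves both levels; a reaction energy is the difference between the separate, relaxed molecules of the two sides. This step's reaction energy reads -24.3 kcal/mol at B3LYP-D3(BJ)/def2-SVP and -17.9 kcal/mol at B3LYP-D3(BJ)/def2-TZVP: a shift of +6.4 kcal/mol. In this class, with 317 steps counted, the shift has a median of +7.0 kcal/mol, eight of ten from +6.2 kcal/mol to +8.4 kcal/mol; among those counted, this step lies inside that span. For a further step in this class, add 7.0 kcal/mol to its reaction energy at B3LYP-D3(BJ)/def2-SVP to estimate the one at B3LYP-D3(BJ)/def2-TZVP, allowing 1.4 kcal/mol, as far as that span reaches from the median; the margin is on the shift between the two levels alone, not on how accurate either level is. For this step the rule yields -24.3 kcal/mol plus 7.0 kcal/mol, that is -17.3 kcal/mol, against -17.9 kcal/mol at B3LYP-D3(BJ)/def2-TZVP; the difference, 0.6 kcal/mol, is inside the margin. B3LYP-D3(BJ)/def2-TZVP puts this step's reaction energy too high: on the same geometries ωB97M-V/def2-TZVP gives -29.6 kcal/mol.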